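Seeing `C[Si](C)(C)C[C:4]1=[CH:9][C:8](=O)[CH2:5]1>>C[Si](C)(C)C[C:4]([CH:9]=[C:8]=O)=[CH2:5]`, the forecaster pictured a twist at the C5 terminus, with its two hydrogens mistakenly expected to rotate out of the ring plane, when in fact they start above and below that plane and turn towards it. The step drawn here, read from left to right, is an electrocyclic ring opening of a cyclobutenone to a vinylketene.

Reading the drawing, for my own later use. The ring of the reactant holds four carbons. Going round it: C4, C9, C8, C5. C8 carries the carbonyl oxygen, C5 is the ring methylene, and the trimethylsilylmethyl group stands on C4. C8-C5 breaks and no new sigma bond forms. C8-C9 rises to a double bond. C4-C5 rises to a double bond. C9-C4 drops to a single bond.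

Now the forecast, from structures alone. The forecaster reasoned that the four-membered ring should make this opening cheaper than the cleavage of an unremarkable carbon-carbon bond. The forecaster argued that the sigma bond would still have to stretch considerably before the developing pi system could compensate. It reasoned that pi conjugation should assist the climb. The forecaster judged the trimethylsilylmethyl group to be a weak electron-releasing alkyl group that should slightly help the conjugated product and leave the mechanism alone. The forecaster mistakenly took the group, which stands on C4 next to C5, to be remote from the rotating terminus, and expected that it would neither help nor hinder the rotation in any strong way. The forecaster concluded that the barrier should be that of a four-membered ring opening assisted by conjugation, and it committed to one figure. For the saddle point, the forecaster expected C8-C5 to be stretched to the distance where the sigma bond would be largely broken. The forecaster pictured the terminus there as only partly rotated into conjugation, and it judged the transition state to be central.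

Now the calculation. Energies are given in enthalpy at ωB97M-V/def2-TZVP//B3LYP-D3(BJ)/def2-SVP in the gas phase, unless something else is named, and a barrier is counted from the minimum at the reactant end of the path. Start with the two ends of the path, where the calculation has a reaction energy in enthalpy between the minima at the two ends of the path at ωB97M-V/def2-TZVP//B3LYP-D3(BJ)/def2-SVP in the gas phase that comes to 2.1 kcal/mol. What lies between them? The path runs in one stage.

A note on the surrounding medium comes next, for the record. Going from the gas phase to a conductor-like polarizable continuum model of toluene at B3LYP-D3(BJ)/def2-SVP, in electronic energy, raises the barrier, counted from the reactant at its lowest located minimum, by 1.1 kcal/mol. Going from the gas phase to the SMD (solvation model based on density) continuum model of toluene at B3LYP-D3(BJ)/def2-SVP, in electronic energy, raises the barrier, counted from the reactant at its lowest located minimum, by 1.8 kcal/mol. Going from the gas phase to a conductor-like polarizable continuum model of acetonitrile at B3LYP-D3(BJ)/def2-SVP, in electronic energy, raises the barrier, counted from the reactant at its lowest located minimum, by 2.1 kcal/mol. Going from the gas phase to the SMD (solvation model based on density) continuum model of acetonitrile at B3LYP-D3(BJ)/def2-SVP, in electronic energy, raises the barrier, counted from the reactant at its lowest located minimum, by 2.5 kcal/mol.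

Then the height of the climb itself, across the five levels. The barrier in enthalpy above the minimum at the reactant end of the path in the gas phase, always with the saddle point and the minima on both sides as optimised at B3LYP-D3(BJ)/def2-SVP, comes to 23.1 kcal/mol at B3LYP-D3(BJ)/def2-SVP, 23.9 kcal/mol at B3LYP-D3(BJ)/6-31G(d), 25.4 kcal/mol at M06-2X/6-311+G(d,p), 25.3 kcal/mol at M06-2X/def2-TZVP and 25.8 kcal/mol at ωB97M-V/def2-TZVP. The blind forecast of 31.0 kcal/mol for the barrier in enthalpy above the minimum at the reactant end of the path at ωB97M-V/def2-TZVP//B3LYP-D3(BJ)/def2-SVP in the gas phase was 5.2 kcal/mol too high.

Next the geometry of the bond that goes. The optimised structures have C8-C5 measuring 1.57 Å at the reactant end of the path, and then C8-C5 measuring 2.11 Å at the transition state. As for that distance, the forecast of 2.15 Å for C8-C5 was 0.04 Å too long, which counts as a hit.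

What remains is the electronic side of the saddle point. By bond order is meant the Wiberg bond order in the IAO basis, by charge the IAO charge, at B3LYP-D3(BJ)/def2-SVP. The carbonyl carbon of the ring carries 0.37 e on C8 at the reactant end of the path, and then 0.39 e on C8 at the transition state. The methylene carbon of the ring carries -0.31 e on C5 at the reactant end of the path, and then -0.40 e on C5 at the transition state.

How far have the four bonds come at the top of the climb? The calculation has a bond order of 0.44 for C8-C5, next to a bond order of 1.36 for C8-C9. The remaining pair stands at a bond order of 1.32 for C4-C5 and a bond order of 1.35 for C9-C4. C8-C5 has made 55% of its change in bond order. The blind forecast that the transition state would be central holds: the saddle point is central.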